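Seeing only the structures, the forecaster thought at once of the silyl group on nitrogen and of the carbonyl oxygen one carbon away. The step is drawn as `CC[C@@H]1C[N:3]([Si:9](C)(C)C)[C:7]1=[O:2]>>CC[C@@H]1C[N:3]=[C:7]1[O:2][Si:9](C)(C)C`. On the left a four-membered ring holds N3 and C7, and two further carbons complete it. One of those carbons bears an ethyl group, and it takes no part in the drawn changes. N3 carries silicon, Si9, with its three methyl groups, and C7 carries O2 as a carbonyl oxygen. On the right the four-membered ring is kept, but Si9 is bonded to O2. Two bonds are at stake at silicon: Si9-O2 forms and Si9-N3 breaks. In the same step N3-C7 rises to a double bond and C7-O2 drops to a single bond, as the drawings show. As drawn, from left to right, this step is a 1,3-shift of a silyl group from nitrogen to oxygen.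

The forecaster pictured silicon bonded partly to nitrogen and partly to oxygen in the transition state. It reasoned that silicon would take on trigonal bipyramidal character there, and mistakenly put the departing nitrogen and the arriving oxygen in the apical positions, though both are bonded to the same carbon and so cannot lie on opposite sides of silicon. The forecaster expected the affinity of silicon for oxygen to lower the cost of the new bond. The bond from silicon to the ring nitrogen should be reasonably strong, since the ring would leave the nitrogen lone pair less delocalized than in an open amide. The forecaster thought the transition state would be geometrically tight, because silicon would have to fold over the carbonyl carbon. It reasoned that this folding and a partial loss of amide conjugation would cost energy. Weighing these items, the forecaster guessed a figure for the barrier. The forecaster expected both bonds to silicon to be stretched beyond their normal lengths at the transition state. It reasoned that the silicon-nitrogen bond would be the longer of the two, because the shift should be uphill and silicon should bind oxygen more tightly. The forecaster concluded that the transition state would be central.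

The first question for the calculation is what moves at the top of the path. The saddle point it finds has a single imaginary frequency of 262i cm-1, and of the stretching of the two forming and breaking bonds in the imaginary mode, Si9-O2 makes up 60%.

Energies come next. Unless something else is named, an energy here is a free energy (harmonic, 1 M) at ωB97M-V/def2-TZVP on geometries from B3LYP-D3(BJ)/def2-SVP in the gas phase, and a barrier is counted from the minimum at the reactant end of the path. The energy account of the shift opens with a reaction energy in free energy (harmonic, 1 M) between the minima at the two ends of the path at ωB97M-V/def2-TZVP//B3LYP-D3(BJ)/def2-SVP in the gas phase that comes to 10.8 kcal/mol. The climb itself comes out as a barrier of 37.5 kcal/mol in free energy (harmonic, 1 M) above the minimum at the reactant end of the path at ωB97M-V/def2-TZVP//B3LYP-D3(BJ)/def2-SVP in the gas phase. The blind forecast of 27.0 kcal/mol for the barrier in free energy (harmonic, 1 M) above the minimum at the reactant end of the path at ωB97M-V/def2-TZVP//B3LYP-D3(BJ)/def2-SVP in the gas phase lies 10.5 kcal/mol under the calculated value.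

The geometry is the second matter, with one distance for each bond at silicon. For the bond that breaks, the calculation has an Si9-N3 distance of 1.78 Å at the reactant end of the path. The optimised structure has an Si9-N3 distance of 2.14 Å at the transition state. The forecast of 2.05 Å for Si9-N3 is 0.09 Å shorter than the calculated value and counts as a hit. The same structure carries an Si9-O2 distance of 2.07 Å. The forecast of 1.95 Å for Si9-O2 is 0.12 Å shorter than the calculated value and counts as a hit. The end point for this bond is an Si9-O2 distance of 1.73 Å at the product end of the path.

The charges are IAO charges and the bond orders are of Wiberg's kind, in the IAO basis, at B3LYP-D3(BJ)/def2-SVP. Silicon comes with Si9 with a charge of 1.20 e at the reactant end of the path and Si9 with a charge of 1.20 e at the transition state. The nitrogen shows N3 with a charge of -0.46 e at the reactant end of the path and N3 with a charge of -0.41 e at the transition state. The oxygen shows O2 with a charge of -0.47 e at the reactant end of the path and O2 with a charge of -0.51 e at the transition state.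

There remains the look of the transition state. Around silicon the bonding comes to Si9-O2 with a bond order of 0.37 and Si9-N3 with a bond order of 0.42. On the carbon side stand N3-C7 with a bond order of 1.51 and C7-O2 with a bond order of 1.36. The distance covered by the silicon bonds can be put on one common measure. Si9-O2 stands at 53% of its change in bond order, and Si9-N3 stands at 48% of its change in bond order. The two forming and breaking bonds have made 51% of their change in bond order on average. Along the path the bonds change in one stage, and along the path Si9-O2 and Si9-N3 change together. The blind forecast that the transition state would be central holds: this is a central transition state.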